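We write the step on the board and begin with the bonds that form and break: `COc1c2c(c(C(C)=O)c(OC)c1[CH:8]=[O:6])OC(C)(C)CC2.[MnH:4]<-1<-2(<-[P:1](C(C)C)(CC[NH:7]2CC[P:3]1(C(C)C)C(C)C)C(C)C)(<-[C-]#[O+])<-[C-]#[O+]>>COc1c2c(c(C(C)=O)c(OC)c1[CH2:8][O-:6])OC(C)(C)CC2.[Mn+:4]<-1<-2(<-[C-]#[O+])(<-[P:3](CC[NH:7]1CC[P:1]2(C(C)C)C(C)C)(C(C)C)C(C)C)<-[C-]#[O+]`. In the drawing C8-H4 forms, and Mn4-H4 breaks. The drawing shows a hydride transfer from manganese to a carbonyl carbon, which gives an ion pair. The two drawn molecules form one complex at the start, with the aldehyde carbon C8 on a benzene ring between two methoxy groups. This is a single step of the cycle, from a complex taken as formed. At the start Mn4 carries two carbon monoxide ligands and an amine pincer with two diisopropylphosphino arms. Structures and energies were computed with OrbMol v2, which is a neural network potential. The amine nitrogen N7 sits between P1 and P3 and carries H7, while H4 sits on Mn4, and those are the hydrogens we watch.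

The forecaster was given the structures, the type of step, the method and a remark on the start, and no number. The forecaster judged the hydride H4 quite hydridic, with the phosphorus arms and the neutral amine pushing electrons onto Mn4 and the carbon monoxide ligands holding back some of that push, and it reasoned that the pincer helped the cation stabilise its open site. It reasoned that ring donation and crowding tempered C8 as an electrophile, with the acetyl group helping a little. It took H7 on N7 as the decisive feature, expecting a hydrogen bond to O6 that strengthened as charge built on oxygen, lowered the saddle point and kept the ion pair tight. It judged the step uphill, as charge separation stayed costly in the gas phase, but only moderately, with the alkoxide pinned to H7 beside the cation. It placed the barrier somewhat above the energy of the step, reasoning that the collapse of an ion pair back to the start was almost free. From an uphill step it expected a somewhat late saddle point, with Mn4-H4 well stretched and C8-H4 already far along.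

Now we draw the saddle point. Where has H4 got to? At the saddle point C8-H4 comes to 1.62 Å, and Mn4-H4 is 1.72 Å in the transition structure. On C8-H4 in the transition structure the forecaster said 1.60 Å, which is 0.02 Å too short, and the guess for Mn4-H4 in the transition state, 1.73 Å, turned out 0.01 Å too long. The angle Mn4-H4-C8 is 147° in the transition state, and at the transition state O6-C8 reads 1.24 Å. What reaches O6 from the amine? O6···H7 stands at 2.06 Å in the transition state, and N7-H7 is 1.02 Å at the saddle point. And the pincer? Mn4-N7 comes to 2.13 Å in the transition state, and Mn4-P3 comes to 2.28 Å at the transition state. Mn4-P1 is 2.29 Å at the transition state. No bond lengths are given for the start and the end, as too few were checked.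

What becomes of the two hydrogens at the end? Though it is not drawn, at the end H4 is still held by Mn4 as well. H7 stays on N7, and at the end it holds O6 in an ion pair, and its own move was not followed.

How much energy does the step ask of us? The complex was computed as a singlet throughout. OrbMol v2 approximates ωB97M-V/def2-TZVPD, and a small network trained at this level on like steps corrected the electronic energies. Electronic energies contain no zero-point energy, while a hydrogen moves in this step. Barriers are counted from the starting minimum, in gas-phase electronic energy. We write down a 5.8 kcal/mol barrier. Only one starting conformer and arrangement of the partners was followed. The end lies 2.1 kcal/mol above the start, and we add an activation barrier of 3.7 kcal/mol for the way back. How does the forecast stand against these? The guess of 13.0 kcal/mol for the barrier turned out 7.2 kcal/mol too high, and the guess for the end minus the start, 8.0 kcal/mol, came out 5.9 kcal/mol too high.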